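What sits on or next to the reacting atoms in `c1cc(C2CC2)c[n:1]c1.C[C:2](=[O:6])[O:9][OH:3]>>c1cc(C2CC2)c[n+:1]([O-:3])c1.C[C:2]([OH:6])=[O:9]`?

As drawn, from left to right, this step is an oxidation of a pyridine at nitrogen to its N-oxide by a peracid.

N1 is the nitrogen of a six-membered ring. It carries no substituent, and each of its two ring neighbours bears a hydrogen. A cyclopropyl group stands on a ring carbon bonded to one of those neighbours. In the partner, peracetic acid, C2 carries a methyl group and the doubly bonded O6, and a single bond joins it to O9. O9 is bonded to O3, and O3 bears H3.

What is new on the product side? Two bonds form. N1-O3 joins the outer oxygen of the peracid to the ring nitrogen, and H3-O6 puts the hydrogen on the former carbonyl oxygen. The ring product has a formal positive charge on N1 and a formal negative charge on O3.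

What is gone? Two bonds break, O3-H3 and O3-O9, and O3 passes to N1. O9-C2 rises to a double bond, and C2-O6 drops to a single bond. The second product is acetic acid, with O9 as its carbonyl oxygen and O6 as its hydroxyl oxygen.

The energies are electronic, in the gas phase; the geometries come from B3LYP-D3(BJ)/def2-SVP and stay the same at both levels; a reaction energy is the difference between the separate, relaxed molecules of the two sides.

For this step the calculation gives a reaction energy of -26.1 kcal/mol at B3LYP-D3(BJ)/def2-SVP and of -22.2 kcal/mol at ωB97M-V/def2-TZVP: the reaction energy shifts by +3.9 kcal/mol.

For this class (58 counted steps), the same change of level shifts the reaction energy by +4.1 kcal/mol in the median, by +3.8 kcal/mol to +5.0 kcal/mol in eight of ten; this step is among those counted and lies inside that span.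

Given a further step of the class, the reaction energy at ωB97M-V/def2-TZVP is estimated as the one at B3LYP-D3(BJ)/def2-SVP plus 4.1 kcal/mol; the margin is 0.9 kcal/mol (how far the span above reaches from its median); it is the shift's spread that the margin measures: how near either level comes to the true value is another matter.

On this step: -26.1 kcal/mol plus 4.1 kcal/mol gives -22.0 kcal/mol, where ωB97M-V/def2-TZVP gives -22.2 kcal/mol, 0.2 kcal/mol away, inside the margin.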